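In `C[N:5]=[CH2:7].C=[CH:9][CH3:2]>>C[NH:5][CH3:7].C=[C:9]=[CH2:2]`, two bonds have to be made: C7-H9 forms, and N5-H2 forms. Two have to be broken: C9-H9 breaks, and C2-H2 breaks. Sorted by what happens to the bonds, this step stands with steps that start from two molecules, from a public data set, recomputed at one level, in which likewise a carbon-hydrogen bond forms, a hydrogen-nitrogen bond forms, two carbon-hydrogen bonds break, a carbon-carbon single bond becomes a double bond and a carbon-nitrogen double bond becomes a single bond. The sorting looks at the changing bonds and at which of them share an atom, at nothing beyond in the molecules; the members hold up to 9 non-hydrogen atoms.

What are the two molecules? `[CH2:7]=[N:5]C` is an imine: N5 carries a methyl group and is doubly bonded to C7, a methylene end with two hydrogens. `C=[CH:9][CH3:2]` is propene: C9 carries H9 and a double bond to a methylene end, and it is singly bonded to C2, the carbon of the methyl group, which holds H2.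

Which hydrogen goes to which atom? H9 passes from C9 to C7, and H2 passes from C2 to N5.

What happens between the heavy atoms? C7-N5 drops to a single bond, and C2-C9 rises to a double bond. At the saddle point the reacting atoms C7, H9, C9, C2, H2 and N5 form a ring of six atoms.

What is new in the products? `C[NH:5][CH3:7]` is dimethylamine, with the former H2 on N5 and the former H9 on C7, now a methyl carbon. `C=[C:9]=[CH2:2]` is allene, in which C9 bears no hydrogen and stands between two double bonds.

The two barriers are taken from the separated molecules; one level serves throughout, B3LYP-D3(BJ)/def2-SVP in the gas phase, for geometries and harmonic frequencies too; in this class two molecules meet at the saddle point. The zero-point energy is the vibrational energy left at absolute zero; the saddle point's share less the starting point's is added to the electronic barrier. This step has an electronic barrier of 49.6 kcal/mol; with zero-point energy it stands at 46.6 kcal/mol: a correction of -3.0 kcal/mol. Over 43 counted steps of the class: a median correction of -3.1 kcal/mol, -3.8 kcal/mol to -2.5 kcal/mol for four in five; this step's correction lies inside that range. Taking 3.1 kcal/mol off the electronic barrier of each of these steps gave the one with zero-point energy to within 0.7 kcal/mol in at least four cases in five: the margin to keep. Tried on this step: 49.6 kcal/mol with 3.1 kcal/mol taken off comes to 46.5 kcal/mol; the calculation gives 46.6 kcal/mol: 0.1 kcal/mol off, inside the margin. On the same geometries the more reliable ωB97M-V/def2-TZVP gives this step an electronic barrier of 59.1 kcal/mol.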